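Looking at the two structures, the forecaster reasoned that a very reactive dipole was meeting an alkene with a cyano group on each carbon. The step drawn here, read from left to right, is a 1,3-dipolar cycloaddition of a nitrile imine to an alkene. Here partner A is `C[N-:2][N+:7]#[C:9]c1ccc(F)cc1`, which bears N2, N7 and C9, and partner B is `N#C/[CH:8]=[CH:3]/C#N`, which bears C3 and C8. Partner A carries a methyl group on N2 and a fluorophenyl ring on C9, with N7 between them. As drawn, N2 bears the negative formal charge and N7 the positive one. Partner B has one cyano group on C3 and one on C8. Two new bonds form, C9-C8 and N2-C3, and C8-C3 drops to a single bond while C9-N7 drops from a triple to a double bond. A five-membered ring closes, made of N2, N7, C9, C8 and C3.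

The forecaster argued that the nitrogen with the methyl group and the aryl ring should lift the filled frontier orbital of partner A. The two cyano groups should pull the empty orbital of partner B down, and that pairing should keep the barrier down. The forecaster reasoned that C9 should have the larger coefficient in the donor orbital and be the nucleophilic end. It expected a shorter C9-C8 and a longer N2-C3 at the transition state. The forecaster reasoned that two strong new bonds should make the step strongly exothermic, so the transition state should come early on the path.

Now to the calculation, and to the question any bench chemist asks: what does the top of the climb look like? The path runs in one stage. The saddle point has a single imaginary frequency of 270i cm-1. Of the stretching of the two forming bonds in the imaginary mode, C9-C8 makes up 61%. The optimised structure shows C9-C8 measuring 2.29 Å at the transition state. The forecast of 2.15 Å for C9-C8 came out 0.14 Å too short, which counts as a hit. At the other end of the dipole, the same structure shows N2-C3 measuring 2.37 Å. The forecast of 2.40 Å for N2-C3 came out 0.03 Å too long, which counts as a hit. For comparison, the finished ring has C9-C8 measuring 1.54 Å at the product end of the path and N2-C3 measuring 1.47 Å.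

How much bonding has happened at that point? By bond order is meant the Wiberg bond order in the IAO basis, by charge the IAO charge, at B3LYP-D3(BJ)/def2-SVP. The bond order of C9-C8 at the transition state, 0.26, and that of N2-C3, 0.23, are about the same. Inside the two partners, the computed structure has a bond order of 2.01 for C9-N7 at the transition state, a bond order of 1.49 for C8-C3 and a bond order of 1.47 for N2-N7. C9-C8 stands at 24% of its change in bond order, and N2-C3 stands at 19% of its change in bond order. On average the two forming bonds stand at 22% of their change in bond order. On the place of the saddle point along the path, the blind forecast that the transition state would be early holds: the transition state is early.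

What about the orbitals that face each other? The calculation places the HOMO of partner A at -5.9 eV at B3LYP-D3(BJ)/def2-SVP and the LUMO of partner B at -3.2 eV at B3LYP-D3(BJ)/def2-SVP. The gap from the HOMO of partner B to the LUMO of partner A at B3LYP-D3(BJ)/def2-SVP, 7.1 eV, is larger than the gap from the HOMO of partner A to the LUMO of partner B at B3LYP-D3(BJ)/def2-SVP, 2.7 eV. Which way does charge move? Partner A has given up 0.22 e of charge at the transition state, and partner B has taken up 0.22 e of charge at the transition state.

That leaves the energy account. For what comes next, barriers are counted from the separated molecules; unless something else is named they are given in electronic energy, in the gas phase, at ωB97X-D/def2-TZVP//B3LYP-D3(BJ)/def2-SVP. The bill opens with 8.8 kcal/mol of electronic energy to distort partner A into its transition-state shape at B3LYP-D3(BJ)/def2-SVP in the gas phase. Next on it comes 4.5 kcal/mol of electronic energy to distort partner B into its transition-state shape at B3LYP-D3(BJ)/def2-SVP in the gas phase. Against this bill stands an electronic interaction energy of -21.2 kcal/mol between the two distorted partners at the transition state at B3LYP-D3(BJ)/def2-SVP in the gas phase. For the whole step, from the two starting molecules to the ring, the computed figure is a reaction energy of -63.6 kcal/mol in electronic energy between the separate, relaxed molecules of the two sides at ωB97X-D/def2-TZVP//B3LYP-D3(BJ)/def2-SVP in the gas phase.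

How high is the climb itself? The path shows a barrier in electronic energy above the complex of the two partners at ωB97X-D/def2-TZVP//B3LYP-D3(BJ)/def2-SVP in the gas phase that comes to 5.3 kcal/mol. From the separated molecules, the calculation has a barrier in electronic energy above the separated molecules at ωB97X-D/def2-TZVP//B3LYP-D3(BJ)/def2-SVP in the gas phase that comes to -2.3 kcal/mol. The blind forecast of 9.0 kcal/mol for the barrier in electronic energy above the separated molecules at ωB97X-D/def2-TZVP//B3LYP-D3(BJ)/def2-SVP in the gas phase came out 11.3 kcal/mol too high.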